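The bonds to be made in `Br[C:5]([CH:3]=[CH2:7])=[CH2:8].CCC/[CH:2]=[N:9]/C>>CCC[C@H:2]1[CH2:8][C:5](Br)=[CH:3][CH2:7][N:9]1C` are C8-C2 and C7-N9. No pair of bonded atoms comes apart in the drawing; what is given up lies in the double bonds. C2-N9 drops to a single bond, C8-C5 drops to a single bond and C3-C7 drops to a single bond, and C5-C3 rises to a double bond. C5 keeps its bromine, C2 its propyl group and N9 its methyl group, and the product carries a six-membered ring made of C2, C8, C5, C3, C7 and N9. As drawn, from left to right, this step is a hetero-Diels-Alder reaction of a diene with a heterodienophile. At the saddle point the reacting atoms form a ring of six atoms, and the transition state is exo with respect to the propyl group. That saddle point and the minima on both sides were optimised at B3LYP-D3(BJ)/def2-SVP, and every other level discussed here is a single point on those geometries.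

Two questions stay open for this one case. How high is the barrier, and what is the reaction energy? And how far do both numbers differ from level to level on the geometries in hand?

The level is B3LYP-D3(BJ)/def2-SVP in the gas phase, the energies are given in electronic energy and a barrier is counted from the separated molecules, unless something else is named. For the step as drawn, the calculation arrives at a barrier of 16.7 kcal/mol at B3LYP-D3(BJ)/def2-SVP in the gas phase, in electronic energy, above the separated molecules. Between reactants and product it places a reaction energy of -34.3 kcal/mol at B3LYP-D3(BJ)/def2-SVP in the gas phase, in electronic energy, between the separate, relaxed molecules of the two sides.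

The other levels can be taken one functional after another. B3LYP/6-31G(d) comes next. It assigns the step a barrier of 25.4 kcal/mol at B3LYP/6-31G(d)//B3LYP-D3(BJ)/def2-SVP in the gas phase, in electronic energy, above the separated molecules. For the two sides it has a reaction energy of -24.6 kcal/mol at B3LYP/6-31G(d)//B3LYP-D3(BJ)/def2-SVP in the gas phase, in electronic energy, between the separate, relaxed molecules of the two sides. Going from B3LYP-D3(BJ)/def2-SVP to B3LYP/6-31G(d)//B3LYP-D3(BJ)/def2-SVP, in electronic energy in the gas phase, raises the barrier, counted from the separated molecules, by 8.7 kcal/mol.

Keeping that basis set, the next level is M06-2X/6-31G(d). With it the step shows a barrier of 18.5 kcal/mol at M06-2X/6-31G(d)//B3LYP-D3(BJ)/def2-SVP in the gas phase, in electronic energy, above the separated molecules. Reactants and product are then separated by a reaction energy of -39.6 kcal/mol at M06-2X/6-31G(d)//B3LYP-D3(BJ)/def2-SVP in the gas phase, in electronic energy, between the separate, relaxed molecules of the two sides. Going from B3LYP-D3(BJ)/def2-SVP to M06-2X/6-31G(d)//B3LYP-D3(BJ)/def2-SVP, in electronic energy in the gas phase, raises the barrier, counted from the separated molecules, by 1.8 kcal/mol.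

The remaining pair of levels belongs to one functional on two basis sets. PBE0-D3(BJ)/def2-SVP shares its basis set with the level of the geometries. The step there carries a barrier of 14.8 kcal/mol at PBE0-D3(BJ)/def2-SVP//B3LYP-D3(BJ)/def2-SVP in the gas phase, in electronic energy, above the separated molecules. Its two sides stand at a reaction energy of -44.0 kcal/mol at PBE0-D3(BJ)/def2-SVP//B3LYP-D3(BJ)/def2-SVP in the gas phase, in electronic energy, between the separate, relaxed molecules of the two sides. Going from B3LYP-D3(BJ)/def2-SVP to PBE0-D3(BJ)/def2-SVP//B3LYP-D3(BJ)/def2-SVP, in electronic energy in the gas phase, lowers the barrier, counted from the separated molecules, by 1.9 kcal/mol.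

The final level, PBE0-D3(BJ)/def2-TZVP, changes the basis set alone. The calculation assigns the step a barrier of 17.0 kcal/mol at PBE0-D3(BJ)/def2-TZVP//B3LYP-D3(BJ)/def2-SVP in the gas phase, in electronic energy, above the separated molecules. For reactants and product there is a reaction energy of -37.4 kcal/mol at PBE0-D3(BJ)/def2-TZVP//B3LYP-D3(BJ)/def2-SVP in the gas phase, in electronic energy, between the separate, relaxed molecules of the two sides. Going from B3LYP-D3(BJ)/def2-SVP to PBE0-D3(BJ)/def2-TZVP//B3LYP-D3(BJ)/def2-SVP, in electronic energy in the gas phase, moves the barrier, counted from the separated molecules, by 0.3 kcal/mol: the two values count as about the same.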